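The forecaster had only the drawings, the list of bonds that change and the method to be used; it had no geometry, no energy and no bond order. The drawings are these. One reactant is `[H]/N=[C:9](\C)[NH2:1]`, in which C9 carries a methyl group, a double bond to an imine nitrogen and the amino nitrogen N1. The other is `C=[CH:3]OC`, where C3 is the vinyl carbon that bears the methoxy group and the hydrogen H3. The products are `C=[C:3](OC)[NH2:1]` and `[H]/N=[CH:9]/C`. Setting the two sides next to each other, the amino group and the hydrogen have swapped carbons. C3-H3 breaks and C9-N1 breaks. C3-N1 forms and H3-C9 forms. The four reacting atoms make a ring of four atoms at the transition state.

The forecaster reasoned that a swap of this kind, squeezed into so small a ring, would have poor orbital overlap. It reasoned that nothing is there to help, neither a metal nor an acid, and that the exchange should therefore be very costly. The forecaster thought the vinyl bond to hydrogen strong and hardly acidic. It thought the bond from C9 to the amino nitrogen was stiffened by conjugation with the neighbouring imine, a benefit that would have to be given up. Two sources of relief were expected. The forecaster argued that the methoxy group could support positive character on C3, so that H3 could leave with hydride character toward C9. It reasoned as well that the lone pair on N1 could begin to bond to C3 while N1 was still attached to C9. Even with that help the forecaster expected a barrier in the range it thought usual for such exchanges.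

On the geometry, the forecaster expected H3 to be well removed from C3 at the saddle point. The contact between C3 and N1 was expected to be stretched beyond a single bond but clearly forming. The forecaster judged that the products would give back only part of the lost conjugation, and that this should push the saddle point toward the product side. With the hydrogen transfer and the new bond to nitrogen both pictured as advanced, the forecaster concluded that the transition state would be late.

The saddle point and the energies are the RGD1 data set's: electronic energies at B3LYP-D3/TZVP in the gas phase, each side as the set optimised it, each molecule on its own. The set assigned the saddle point to this reaction with a trained classifier and reports no path followed from it at a DFT level. Bond orders (Wiberg, IAO basis) and IAO charges are ours, at B3LYP-D3(BJ)/def2-SVP on the set's geometries.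

Take the new bond to nitrogen at the head of the list. The optimised saddle point has C3-N1 measuring 1.53 Å at the transition state. The forecast of 1.65 Å for C3-N1 is 0.12 Å longer than the calculated value and counts as a hit. Next to it in the ring is the bond from C3 to the hydrogen, and the geometry shows C3-H3 measuring 1.47 Å. For this bond, the forecast of 1.60 Å for C3-H3 is 0.13 Å longer than the calculated value and counts as a hit. The other two sides of the ring are H3-C9 measuring 1.51 Å and C9-N1 measuring 1.54 Å.

Lengths alone say nothing about how much bonding is left, which is what the bond orders are for. For the two bonds that form, the bond order of C3-N1 at the transition state, 0.84, is larger than that of H3-C9, 0.37. For the two that break, the bond order of C9-N1 at the transition state, 0.82, is larger than that of C3-H3, 0.39. Expressed as shares of each bond's own change, C3-N1 has made 73% of its change in bond order at the transition state, and C3-H3 has made 58% of its change in bond order. On the C9 side of the ring, H3-C9 has made 40% of its change in bond order, and C9-N1 has made 30% of its change in bond order. Two of the pairs can be ranked: C3-N1 is further along than C9-N1 at the transition state, and at the transition state, C9-N1 is less advanced than C3-H3. Over the whole ring, on average the four forming and breaking bonds stand at 50% of their change in bond order at the transition state. As to where the saddle point sits between the two sides, the blind forecast that the transition state would be late does not hold: this is a central transition state.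

That leaves the energies. Between reactants and products the calculation gives a 9.0 kcal/mol reaction energy. For the back reaction there is a 79.4 kcal/mol reverse barrier above the separate products. In the forward direction the four-atom ring costs a barrier above the separate reactants that comes to 88.4 kcal/mol. Against that figure, the blind forecast of 92.0 kcal/mol for the barrier lies 3.6 kcal/mol over the calculated value.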